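Two bonds have to change in `[c:3]1([Cl:2])c(CO)n(c(-c2ccccc2)n1)Cc1ccc(-c2c(cccc2)C(O)=O)cc1.CCC[NH2:4]>>c1cc(ccc1Cn1c(-c2ccccc2)n[c:3]([NH2+:4]CCC)c1CO)-c1c(C(O)=O)cccc1.[Cl-:2]`: C3-N4 forms and C3-Cl2 breaks. The substrate carries a five-membered ring with two ring nitrogens, and that ring also bears a phenyl group, a hydroxymethyl group and, on one ring nitrogen, a methylene link to a biaryl unit with a carboxylic acid. Cl2 is bonded to C3, and N4 is the nitrogen of the propylamine, with two hydrogens. In the product N4 has both hydrogens and a positive formal charge, and Cl2 stands alone as chloride. The step is an attack by a neutral amine at a chlorine-bearing heteroaryl carbon. Two questions are open for this case. What is the barrier, and how many numbers can that one word stand for at one saddle point?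

In what follows, gas-phase electronic energy is meant, measured from the isolated molecules, unless noted. The origin of both geometries and energies is OrbMol v2 (a neural network potential). The calculation gives the step a barrier that comes to 36.2 kcal/mol in electronic energy above the isolated molecules. The next kind of energy available here is free energy, with the low modes treated after Grimme. In that treatment the entropy of each vibration lies between that of a harmonic oscillator and that of a free rotor, the softer the vibration the closer to the rotor, while zero-point energy and enthalpy stay harmonic. With that treatment, the step has a barrier that comes to 50.7 kcal/mol in free energy (Grimme's treatment of low modes, at 298 K and 1 atm) above the isolated molecules. In free energy, the barrier counted from the isolated molecules stands 14.5 kcal/mol higher than in electronic energy. The path started from a single initial conformer.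

From where is the barrier counted? For two partners there are two zeros: the isolated molecules, and the minimum that the two partners form together. The electronic barrier is 14.5 kcal/mol higher from the complex of the two partners than from the isolated molecules. The second zero gives a barrier that comes to 50.7 kcal/mol in electronic energy above the partners' complex. In free energy, the same zero gives a barrier that comes to 50.9 kcal/mol in free energy above the partners' complex.

This step has a reaction energy that comes to -9.4 kcal/mol in electronic energy from the first minimum to the last, with the products still together as an ion pair (counted from the reactants' complex, not from the separate molecules). The potential imitates ωB97M-V with def2-TZVPD. To match DFT on like steps, the energy of the saddle point was lowered by three tenths of a kcal/mol.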